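Which groups sit on or next to the reacting atoms? The structures can answer that directly: `O=C(C(F)(F)F)[C:4](/[CH:9]=[CH:8]/COC[CH:3]=[CH2:1])=[CH2:2]>>O=C(C(F)(F)F)[C:4]1=[CH:9][C@H:8]2COC[C@H:3]2[CH2:1][CH2:2]1`.

The step drawn here, read from left to right, is an intramolecular Diels-Alder reaction.

Which atoms make up the diene? C2, C4, C9 and C8 form a chain of four carbons. C2 is a methylene end, joined to C4 by a double bond. C4 is joined to C9 by a single bond, and C9 is joined to C8 by a double bond.

What does that chain carry? C4 bears a ketone carbonyl carbon, and the other group on that carbonyl carbon is the trifluoromethyl group. C9 bears one hydrogen and no other group. C8 bears one hydrogen and a methylene carbon, which starts the link to the other reacting unit.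

Where is the alkene? The link runs from C8 through that methylene carbon, an ether oxygen and a further methylene carbon to C3. C3 bears one hydrogen and is joined by a double bond to C1, a second methylene end. The link is the one group on this alkene, and diene and alkene belong to a single molecule.

Which bonds change? Two bonds form: C8-C3 joins the two carbons that carry the link, and C2-C1 joins the two methylene ends. No bond breaks. C4-C2, C8-C9 and C3-C1 each drop to a single bond, while C9-C4 rises to a double bond.

What does the product look like? It has two rings that share the new bond C8-C3. The six-membered ring runs through C4, C9, C8, C3, C1 and C2, and its one double bond is C4-C9. The five-membered ring runs through C8, C3, the two methylene carbons of the link and the ether oxygen. C4 still bears the carbonyl carbon with its trifluoromethyl group, C9 keeps its hydrogen, and C8 and C3 are stereocentres as drawn, each with one hydrogen.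

A bond's progress is the share made of its change in Wiberg bond order from end to end of the path; the energies, electronic, in the gas phase, at B3LYP-D3(BJ)/def2-SVP, count from the minimum at the reactant end of the path. The step has a barrier of 13.0 kcal/mol and a reaction energy of -42.6 kcal/mol. At the saddle point C8-C3 measures 2.42 Å (bond order 0.23) and C2-C1 measures 2.16 Å (bond order 0.40).

31%: so far, on the mean, the two forming bonds have come at the saddle point; over 166 steps of the class, computed alike, the median is 35%, and the middle eight tenths run from 33% to 38%: this step lies under the lower end of that span. Up to a reaction energy of -36.3 kcal/mol, their median, these steps make up the more downhill half, with saddle points at a median of 34%; the other half at 37%: in this class the bonds have come less far at the saddle points of the more downhill steps; this step is of the more downhill half. Its class beside two others computed alike, in the order of their median reaction energies; each gives that median and the median of how far the bonds have come at the saddle points: this step's class, 166 steps: -36.3 kcal/mol, 35%; a 1,3-dipolar cycloaddition of a nitrone to an alkene, 415 steps: -20.9 kcal/mol, 39%; a [1,5]-sigmatropic hydrogen shift, 508 steps: -3.4 kcal/mol, 49%. In this step's class the bonds have come within 3 points of the class's median in eight of ten or more of the steps: so much to allow for on a next step of the class; less far the more downhill that next step is.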